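Look at the board with me: `c1ccccc1S(=O)([C@H](/[CH:2]=[C:6](/[O:5][CH2:8][CH:9]=[CH2:4])c1ccccc1)c1ccc(cc1)Cl)=O>>[C@@H:2]([CH2:4][CH:9]=[CH2:8])([C:6](c1ccccc1)=[O:5])[C@@H](S(c1ccccc1)(=O)=O)c1ccc(cc1)Cl`. The first thing the forecaster thought of was the strong carbonyl that should appear in the product. What happens here is a Claisen rearrangement of an allyl enol ether.

What can you read off the drawing? In the reactant, O5 joins C6 to C8, and C6 bears a phenyl group. C2 is bonded to the carbon that holds the phenylsulfonyl group and the chlorophenyl ring. From reactant to product, C4-C2 forms and C8-O5 breaks. C6-C2 becomes a single bond, O5-C6 becomes a double bond, C9-C8 turns into a double bond, and C4-C9 turns into a single bond.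

How high should the barrier be? The forecaster reasoned from the unsubstituted parent. The forecaster reasoned that the phenyl group on C6 should lower the barrier by stabilising partial positive character at that carbon and by gaining conjugation with the forming carbonyl. The forecaster judged that the substituent on C2 should be inductively withdrawing and should make C2 somewhat less nucleophilic, and that this should offset the phenyl effect slightly. Overall it expected a barrier a little under the parent's.

And what about the two distances at the saddle point? The forecaster started from the parent's distances. It argued that stabilisation at C6 and the substituent on C2 should both push the structure toward a more dissociative form, with the allyl fragment further separated. It expected both C4-C2 and C8-O5 to be slightly longer than in the parent.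

Now for the calculation. Both energies and geometries come from a neural network potential named OrbMol v2. Values are gas-phase electronic energy, counted from the path's first minimum.

Compare the two sides in energy, and you get a reaction energy of -17.7 kcal/mol from start to end of the path. And the height of the saddle point? The calculation returns a barrier that comes to 30.6 kcal/mol. The blind guess of 26.0 kcal/mol for the barrier was 4.6 kcal/mol too low. One initial conformer underlies the barrier.

Turn now to the bonds at the saddle point. The bond orders are Wiberg values, computed with GFN2-xTB. Around C6, the transition state shows a bond order of 1.39 for C6-C2 at the saddle and a bond order of 1.39 for O5-C6. Around C9, you find a bond order of 1.40 for C9-C8 and a bond order of 1.53 for C4-C9. The two bonds drawn as made and broken carry a bond order of 0.42 for C8-O5 and a bond order of 0.34 for C4-C2.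

What about the distances? Take the breaking bond. The optimised reactant has C8-O5 at 1.44 Å at the reactant end of the path, and the saddle point has a C8-O5 length of 1.92 Å at the saddle point. The forecast of 1.98 Å for C8-O5 was 0.06 Å too long.

Then the forming bond. The optimised product has a C4-C2 separation of 1.55 Å at the path's end, and the saddle point has C4-C2 measuring 2.24 Å in the transition state. The guess of 2.32 Å for C4-C2 lay 0.08 Å too long. The potential aims to copy ωB97M-V with def2-TZVPD. A fit to DFT on steps of this kind lowered the energy of the saddle point by three tenths of a kcal/mol.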